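What sits on the reacting atoms? In the reactant `CO/[CH:9]=[CH:2]\[C:5](=O)[CH:6]=O` the alkene carbon C9 carries a methoxy group and is doubly bonded to C2. C2 is bonded to the ketone carbon C5, and C5 holds the formyl carbon C6. In the product `CO[CH:9]([CH:6]=O)[CH:2]=[C:5]=O` the formyl group stands on C9, beside the methoxy group, and C5 is the middle carbon of a ketene.

Which bonds have to change? C6-C9 forms and C5-C6 breaks. C9-C2 drops to a single bond, and C5-C2 rises to a double bond. The formyl group has changed places from one terminus of a three-carbon unit to the other, so the reacting atoms C5, C2, C9 and C6 make a ring of four at the saddle point.

What would one expect from the drawing alone? The forecaster reasoned that a shift through a ring of four atoms should be costly without a catalyst. It thought that the oxygen lone pair of the migrating formyl carbon could ease the small ring. The forecaster argued that the methoxy group should push electron density toward C9, and that C6 should be electrophilic, so that the new bond would be polarised in a helpful sense, but here it mistook C9 for the nucleophilic end of the alkene, which in this enol ether is C2. The forecaster judged the ketene product to lie above the reactant in energy, so it expected a saddle point of product-like character. It therefore expected C5-C6 to be stretched beyond a normal single bond, and it expected C6-C9 to be still long, with the breaking bond further along than the forming one.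

How long are the two bonds at the saddle point? The calculation gives 2.21 Å for C6-C9 and 2.04 Å for C5-C6 at the transition state. On the forming bond, the forecast of 2.25 Å for C6-C9 came out 0.04 Å too long, which counts as a hit. On the breaking bond, the forecast of 2.05 Å for C5-C6 came out 0.01 Å too long, which counts as a hit.

How much bonding is left in each? A word on the measures: charges are IAO charges and bond orders are Wiberg bond orders in the IAO basis, at B3LYP-D3(BJ)/def2-SVP on the data set's geometries. The calculation finds C6-C9 with a bond order of 0.33 at the transition state and C5-C6 with a bond order of 0.36. The two framework bonds of the ring appear as C5-C2 with a bond order of 1.49 and C9-C2 with a bond order of 1.18.

How far has each bond come? By the calculated bond orders, C6-C9 has made 35% of its change in bond order, and C5-C6 has made 61% of its change in bond order. The blind forecast that C5-C6 would be further along than C6-C9 at the transition state has the numbers leaning in its favour: they put C5-C6 ahead, though not by enough on every measure for a firm call.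

Where does the saddle point stand between the two sides? The calculation says that on average the two forming and breaking bonds stand at 48% of their change in bond order at the transition state, and the transition state is central.

How high is the barrier? The convention comes before the number: barriers are counted from the reactant as the data set optimised it on its own; unless something else is named they are given in electronic energy, in the gas phase, at B3LYP-D3/TZVP. The energies are the RGD1 data set's own, at B3LYP-D3/TZVP; the set assigned the saddle point to this reaction with a trained classifier and reports no path followed from it at a DFT level; bond orders and charges are ours, at B3LYP-D3(BJ)/def2-SVP on the data set's geometries. For the formyl shift the calculation gives a barrier of 60.4 kcal/mol in electronic energy at B3LYP-D3/TZVP in the gas phase (above the reactant as the data set optimised it on its own). Held against that number, the blind forecast of 44.0 kcal/mol for the barrier in electronic energy at B3LYP-D3/TZVP in the gas phase (above the reactant as the data set optimised it on its own) came out 16.4 kcal/mol too low.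

How do the two sides compare? The calculation gives a reaction energy of 6.5 kcal/mol in electronic energy at B3LYP-D3/TZVP in the gas phase (between the molecules of the two sides, each as the data set optimised it on its own). For the way back, from the ketene to the ketoaldehyde, it gives a reverse barrier of 53.9 kcal/mol in electronic energy at B3LYP-D3/TZVP in the gas phase (above the product as the data set optimised it on its own).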